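`C/[C:8]([CH3:4])=[CH:9]/[CH:5]=[N:1]/C1CC1>>C[C:8](=[CH2:4])/[CH:9]=[CH:5]\[NH:1]C1CC1`

`C/[C:8]([CH3:4])=[CH:9]/[CH:5]=[N:1]/c1ccccc1F>>C[C:8](=[CH2:4])/[CH:9]=[CH:5]\[NH:1]c1ccccc1F`

The two reactions drawn here belong to one class: read from left to right, each is a [1,5] sigmatropic shift of hydrogen from a methyl group, cis to the imine carbon and facing the lone pair of nitrogen, to the nitrogen of a 1-azadiene, giving a dienamine.

The one change between the two drawings is the group on N1: a cyclopropyl ring in the cyclopropyl member, a 2-fluorophenyl ring in the 2-fluorophenyl member. In the aryl ring, fluorine stands on the carbon adjacent to the ring carbon that carries nitrogen. Everything else is shared, so I write the rest once for both. Each reactant is an imine joined to an alkene: N1 is double-bonded to C5, C5 is singly bonded to C9, and C9 is double-bonded to C8. C8 carries two methyl groups, and C4 is the carbon of the one that gives up H4. The bond H4-C4 breaks and H4-N1 forms. Along the chain, C4-C8 rises to a double bond, C8-C9 drops to a single bond, C9-C5 rises to a double bond and C5-N1 drops to a single bond. Note for later: the varied group is attached directly to N1, an atom that gains a bond in this step. Each product is a dienamine: C8 keeps its other methyl group and now ends in a methylene at C4, and N1 carries the former H4, the varied group and C5. The drawing puts C8 and N1 cis across C9-C5.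

The kind of energy and the medium stay the same throughout: electronic energy, in the gas phase; a barrier means, for both members, the height above the reactant at its lowest located minimum; one set of geometries, from B3LYP-D3(BJ)/def2-SVP, serves both levels; a gap is called only where it is larger than 1.0 kcal/mol.

For the cyclopropyl member the barrier at B3LYP-D3(BJ)/def2-SVP is 28.6 kcal/mol, for the 2-fluorophenyl member it is 26.0 kcal/mol: the 2-fluorophenyl member has the lower one, by 2.6 kcal/mol.

At ωB97M-V/def2-TZVP one finds a barrier of 32.4 kcal/mol for the cyclopropyl member and of 30.1 kcal/mol for the 2-fluorophenyl member; between the two lies a gap of 2.3 kcal/mol, the 2-fluorophenyl member being the lower.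

The cyclopropyl member's barrier moves by +3.8 kcal/mol from B3LYP-D3(BJ)/def2-SVP to ωB97M-V/def2-TZVP, the 2-fluorophenyl member's by +4.1 kcal/mol; with its sign, as the 2-fluorophenyl member's barrier less the cyclopropyl member's, the gap reads -2.6 kcal/mol and then -2.3 kcal/mol: a move of 0.3 kcal/mol.

For the 59 pairs counted in this class, which 47 reactions make up, barriers move by 3.9 kcal/mol in the median, gaps by 0.3 kcal/mol, each taken without its sign; in eight of ten pairs the gap moves by 0.8 kcal/mol at most; the order that is called at B3LYP-D3(BJ)/def2-SVP, in 44 pairs, stands at ωB97M-V/def2-TZVP in 39, is turned round in none and is too close to call in 5; this pair is among those counted.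

When a further pair of the class is taken up, what the gap is at B3LYP-D3(BJ)/def2-SVP serves as the estimate at ωB97M-V/def2-TZVP, and 0.8 kcal/mol is what eight of ten keep within; against a gap's 0.3 kcal/mol, a barrier's own median move is 3.9 kcal/mol: twice as much or more; how true either level is lies outside these numbers.

With 0.3 kcal/mol, the move of this pair's gap lies within the 0.8 kcal/mol that eight of ten keep; the order of the two holds, with the 2-fluorophenyl member the lower at B3LYP-D3(BJ)/def2-SVP as at ωB97M-V/def2-TZVP.

How often such an estimate holds was counted on some computed cases of the class; for further cases it may hold less often.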